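As drawn, the reaction is `C=CC[N:9]=[N+:3]=[N-:1].NC(=O)[CH:4]=[CH2:6]>>C=CC[N:9]1[N:3]=[N:1][C@@H:4](C(N)=O)[CH2:6]1`. As drawn, from left to right, this step is a 1,3-dipolar cycloaddition of an azide to an alkene.

On the azide, N9 carries the allyl group through its methylene carbon. N3 stands in the middle of the nitrogen chain with the formal plus charge, and the terminal N1 has the formal minus charge and bears no substituent. On acrylamide, C4 is the alkene carbon that bears the amide group and one hydrogen, while C6 is the methylene end with two hydrogens. Two bonds form: the allyl-bearing N9 joins C6, giving N9-C6, and the bare N1 joins the amide-bearing C4, giving N1-C4. N9-N3 drops to a single bond, and C6-C4 drops to a single bond. N9, N3, N1, C4 and C6 then make up the ring of a triazoline, with its nitrogen-nitrogen double bond between N3 and N1 and no formal charge on any of the three nitrogens. C4 now holds four different groups: hydrogen, the amide group, N1 and C6. The product is drawn with one fixed configuration at that carbon.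

Every barrier here is an electronic energy at B3LYP-D3(BJ)/def2-SVP; every barrier is taken from the separated molecules; no structure was relaxed in a solvent model: each such model acts on the gas-phase geometries as they are. In a conductor-like polarizable continuum model of acetonitrile this step's barrier is 9.3 kcal/mol; in the SMD (solvation model based on density) continuum model of acetonitrile it is 7.8 kcal/mol, a shift of -1.5 kcal/mol with the change of model. Looking at all 647 counted steps of this class, this change of model moves the barrier by -1.4 kcal/mol in the median; -1.7 kcal/mol to -1.0 kcal/mol covers eight of ten steps; this step belongs to those counted and lies within that span. When a further step of the class is taken up, to get the barrier in the SMD model of acetonitrile, take 1.4 kcal/mol off the one in the conductor-like model of acetonitrile; the margin that goes with the estimate is 0.4 kcal/mol, the farthest that the span runs from its median; that margin is on the change of model alone. On the present step 9.3 kcal/mol less 1.4 kcal/mol comes out at 7.9 kcal/mol, while the SMD model of acetonitrile gives 7.8 kcal/mol, a distance of 0.1 kcal/mol, inside the margin; the barrier in the conductor-like model of acetonitrile, left as it is, lies 1.5 kcal/mol from the value computed in the SMD model of acetonitrile. On the same geometries the more reliable ωB97M-V/def2-TZVP puts this step's gas-phase barrier 7.2 kcal/mol higher than B3LYP-D3(BJ)/def2-SVP does.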